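`O=S(=O)(c1ccccc1)[CH:1]=[N+:2]=[N-:5].FC(F)[C:9]#[CH:3]>>O=S(=O)(c1ccccc1)[C@H:1]1[N:2]=[N:5][C:9](C(F)F)=[CH:3]1`

`O=S(=O)(c1ccccc1)[CH:1]=[N+:2]=[N-:5].N#CC[C:9]#[CH:3]>>N#CC[C:9]1=[CH:3][C@@H:1](S(=O)(=O)c2ccccc2)[N:2]=[N:5]1`

The two reactions drawn here belong to one class: read from left to right, each is a 1,3-dipolar cycloaddition of a diazo compound to an alkyne.

One change separates the two: the group on C9 of the alkyne, difluoromethyl in the difluoromethyl member and cyanomethyl in the cyanomethyl member. The rest of the drawing is the same in both.

The diazo compound is phenylsulfonyl diazomethane. Sulfur carries two oxygens and a phenyl ring and is bonded to C1. C1 has one hydrogen and a double bond to N2, and N2 has a double bond to the end atom N5. Formal charges: plus on N2, minus on N5. The alkyne is terminal: C3 carries a hydrogen and has a triple bond to C9.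

In both members two bonds form, C1-C3 and N5-C9, and no bond is drawn as broken. C1-N2 drops to a single bond. C3-C9 is drawn triple in the alkyne and double in the product.

The changed group sits directly on C9, one end of the new bond N5-C9. Its own carbon is bonded to C9. In the difluoromethyl member that carbon holds two fluorines and a hydrogen. In the cyanomethyl member it is a methylene bearing the cyano group.

Each product is a neutral ring of five atoms, running C1, N2, N5, C9, C3, with double bonds between N2 and N5 and between C9 and C3. C1 is the saturated ring carbon, holding a hydrogen and the phenylsulfonyl group.

No lower barrier is named where the two lie within 1.0 kcal/mol; every barrier below is an electronic energy at B3LYP-D3(BJ)/def2-SVP; the two barriers have the same kind of zero: the separated molecules; each structure is the one optimised in the gas phase, with the solvent model added by a single-point calculation.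

In the gas phase the calculation gives 7.9 kcal/mol for the difluoromethyl member and 8.6 kcal/mol for the cyanomethyl member; at 0.7 kcal/mol apart the two are too close to call.

The difluoromethyl member's barrier stands at 9.2 kcal/mol and the cyanomethyl member's at 10.5 kcal/mol in a conductor-like polarizable continuum model of toluene; the gap is 1.3 kcal/mol, and the lower barrier is the difluoromethyl member's.

The difluoromethyl member's barrier moves by +1.3 kcal/mol from the gas phase to the conductor-like model of toluene, the cyanomethyl member's by +1.9 kcal/mol; with its sign, as the cyanomethyl member's barrier less the difluoromethyl member's, the gap reads +0.7 kcal/mol and then +1.3 kcal/mol: a move of 0.6 kcal/mol.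

With 326 pairs of 312 reactions of this class counted, the same change of medium moves a barrier by 0.9 kcal/mol in the median and a pair's gap by 0.3 kcal/mol, sizes without sign; eight of ten gaps move by 0.7 kcal/mol or less; where the gap is called in the gas phase, in 225 pairs, the order holds in the conductor-like model of toluene in 211, turns in none and is too close to call in 14; the count takes in this pair too.

With a further pair of the class in view, the gap in the gas phase stands for the gap in the conductor-like model of toluene, give or take 0.7 kcal/mol in eight cases of ten; a barrier by itself moves by 0.9 kcal/mol in the median, at least twice as far as a gap (0.3 kcal/mol); these numbers are on the change of medium alone, not on how true the continuum model is.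

This pair's own move of the gap, 0.6 kcal/mol, lies within the 0.7 kcal/mol that covers eight cases of ten; and an order that cannot be called in the gas phase is called in the conductor-like model of toluene: the lower barrier is the difluoromethyl member's.

How often such an estimate holds was counted on some computed cases of the class; for further cases it may hold less often.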